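In `[CH:3]#[N+:4][CH2-:7].CC(=O)O[CH:5]=[CH2:8]>>CC(=O)O[C@@H:5]1[CH:3]=[N:4][CH2:7][CH2:8]1`, the oxygen of the ester group sits directly on C5, while C8 is a bare methylene end carrying hydrogens alone. In the other partner, C3 carries one hydrogen and is bound to the positively charged N4, and C7 is a methylene carbon with the formal negative charge, also bound to N4. Two bonds form, C3-C5 and C7-C8, while C5-C8 drops to a single bond and C3-N4 drops from a triple to a double bond. The product carries a five-membered ring of four carbons and one nitrogen, with the ester group on a ring carbon. The step drawn here, read from left to right, is a 1,3-dipolar cycloaddition of a nitrile ylide to an alkene.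

The saddle point and the minima on both sides were optimised at one level, B3LYP-D3(BJ)/def2-SVP, and every other level is a single point on those geometries. How high is the barrier to joining these two molecules, and how far does that number differ from one level to another? What does the dispersion term contribute? Here the level is B3LYP-D3(BJ)/def2-SVP in the gas phase, energies are told in electronic energy and a barrier is measured from the separated molecules, save where something else is named.

The shifts come first. For the dispersion term, at B3LYP-D3(BJ)/def2-SVP, in electronic energy, the D3(BJ) dispersion term lowers the barrier, counted from the separated molecules, by 5.7 kcal/mol. For the next level in the series, with B3LYP-D3(BJ)/def2-SVP as the reference, ωB97X-D/6-311+G(d,p)//B3LYP-D3(BJ)/def2-SVP gives a barrier, counted from the separated molecules, that is 2.4 kcal/mol higher, in electronic energy in the gas phase. As for the barriers themselves, level after level on the same structures (the saddle point and the minima on both sides, from B3LYP-D3(BJ)/def2-SVP), the barrier in electronic energy above the separated molecules in the gas phase reads 4.8 kcal/mol at B3LYP-D3(BJ)/def2-SVP, 10.5 kcal/mol at B3LYP/def2-SVP and 7.2 kcal/mol at ωB97X-D/6-311+G(d,p).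

Now the energy between the two sides of the step, in the same order of levels. The geometry's own level assigns the step a -69.3 kcal/mol reaction energy at B3LYP-D3(BJ)/def2-SVP in the gas phase, in electronic energy, between the separate, relaxed molecules of the two sides. The second level in the series gives it a -64.0 kcal/mol reaction energy at B3LYP/def2-SVP//B3LYP-D3(BJ)/def2-SVP in the gas phase, in electronic energy, between the separate, relaxed molecules of the two sides. The third assigns it a -76.6 kcal/mol reaction energy at ωB97X-D/6-311+G(d,p)//B3LYP-D3(BJ)/def2-SVP in the gas phase, in electronic energy, between the separate, relaxed molecules of the two sides.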